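Take the ring of atoms in which the bonds change, and read it off this reaction: `C[Si](C)(C)/[CH:2]=[CH:8]/[CH:6]=[CH2:3].N#C/[CH:1]=[CH:4]/Cl>>C[Si](C)(C)[C@@H:2]1[CH:8]=[CH:6][CH2:3][C@H:4](Cl)[C@H:1]1C#N`. Which atoms are they? Follow the labels: C2, C8, C6 and C3 come from the one molecule, C4 and C1 from the other, and at the saddle point these reacting atoms form a ring of six atoms. As drawn, from left to right, this step is a Diels-Alder reaction. Two bonds form: C3-C4 and C2-C1. C4-C1 drops to a single bond, C3-C6 and C8-C2 drop to single bonds, and C6-C8 rises to a double bond. You will find the trimethylsilyl group on C2, the cyano group on C1 and the chlorine on C4. With the cyano group as reference, the saddle point is exo.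

The saddle point and the minima on both sides were optimised at B3LYP-D3(BJ)/def2-SVP in gas phase, and every other level is a single point on those geometries. So ask yourself: what does the barrier come to at each level, and how far does each number stand from the one at the geometry's own level?

One convention comes before any energy: unless something else is named, barriers are counted from the separated molecules and given in electronic energy, in the gas phase, at B3LYP-D3(BJ)/def2-SVP. How high is the barrier, then? The calculation has a barrier of 11.8 kcal/mol above the separated molecules, in electronic energy at B3LYP-D3(BJ)/def2-SVP in the gas phase. Now the single points, one at a time. The next level in the row shows a barrier of 24.8 kcal/mol above the separated molecules, in electronic energy at B3LYP/def2-SVP//B3LYP-D3(BJ)/def2-SVP in the gas phase. Then comes a barrier of 15.5 kcal/mol above the separated molecules, in electronic energy at B3LYP-D3(BJ)/def2-TZVP//B3LYP-D3(BJ)/def2-SVP in the gas phase. Turn to another functional, and you read a barrier of 10.3 kcal/mol above the separated molecules, in electronic energy at PBE0-D3(BJ)/def2-SVP//B3LYP-D3(BJ)/def2-SVP in the gas phase. Its partner on the other basis set shows a barrier of 13.1 kcal/mol above the separated molecules, in electronic energy at PBE0-D3(BJ)/def2-TZVP//B3LYP-D3(BJ)/def2-SVP in the gas phase. The last level in the row has a barrier of 15.3 kcal/mol above the separated molecules, in electronic energy at M06-2X/6-311+G(d,p)//B3LYP-D3(BJ)/def2-SVP in the gas phase.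

And the reaction energy? Start at the geometry's own level, with a reaction energy that comes to -46.1 kcal/mol between the separate, relaxed molecules of the two sides, in electronic energy at B3LYP-D3(BJ)/def2-SVP in the gas phase. The single points in the same order begin with a reaction energy that comes to -32.5 kcal/mol between the separate, relaxed molecules of the two sides, in electronic energy at B3LYP/def2-SVP//B3LYP-D3(BJ)/def2-SVP in the gas phase. Next stands a reaction energy that comes to -37.1 kcal/mol between the separate, relaxed molecules of the two sides, in electronic energy at B3LYP-D3(BJ)/def2-TZVP//B3LYP-D3(BJ)/def2-SVP in the gas phase. The following pair consists of a reaction energy that comes to -55.7 kcal/mol between the separate, relaxed molecules of the two sides, in electronic energy at PBE0-D3(BJ)/def2-SVP//B3LYP-D3(BJ)/def2-SVP in the gas phase and a reaction energy that comes to -47.8 kcal/mol between the separate, relaxed molecules of the two sides, in electronic energy at PBE0-D3(BJ)/def2-TZVP//B3LYP-D3(BJ)/def2-SVP in the gas phase. You close this row with a reaction energy that comes to -48.2 kcal/mol between the separate, relaxed molecules of the two sides, in electronic energy at M06-2X/6-311+G(d,p)//B3LYP-D3(BJ)/def2-SVP in the gas phase.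

What, then, is each shift of the barrier? Keep the same order of levels. To begin, in electronic energy in the gas phase, the change from B3LYP-D3(BJ)/def2-SVP to B3LYP/def2-SVP//B3LYP-D3(BJ)/def2-SVP raises the barrier, counted from the separated molecules, by 13.0 kcal/mol. For the next level, in electronic energy in the gas phase, the change from B3LYP-D3(BJ)/def2-SVP to B3LYP-D3(BJ)/def2-TZVP//B3LYP-D3(BJ)/def2-SVP raises the barrier, counted from the separated molecules, by 3.7 kcal/mol. With the other functional, in electronic energy in the gas phase, the change from B3LYP-D3(BJ)/def2-SVP to PBE0-D3(BJ)/def2-SVP//B3LYP-D3(BJ)/def2-SVP lowers the barrier, counted from the separated molecules, by 1.5 kcal/mol. On its second basis set, in electronic energy in the gas phase, the change from B3LYP-D3(BJ)/def2-SVP to PBE0-D3(BJ)/def2-TZVP//B3LYP-D3(BJ)/def2-SVP raises the barrier, counted from the separated molecules, by 1.3 kcal/mol. Finally, in electronic energy in the gas phase, the change from B3LYP-D3(BJ)/def2-SVP to M06-2X/6-311+G(d,p)//B3LYP-D3(BJ)/def2-SVP raises the barrier, counted from the separated molecules, by 3.5 kcal/mol.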